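At the reactant end of the path stand the two partners, `C[N:7]=[N+:3]=[N-:1]` and `C[C:4](C=O)=[CH2:5]`, and the step as drawn is `C[N:7]=[N+:3]=[N-:1].C[C:4](C=O)=[CH2:5]>>C[N:7]1[N:3]=[N:1][CH2:5][C@:4]1(C)C=O`. The step drawn here, read from left to right, is a 1,3-dipolar cycloaddition of an azide to an alkene.

In the azide a methyl group stands on N7, N7 is joined to N3 by a double bond, and N3 is joined to the terminal N1. N3 carries the formal positive charge and N1 the formal negative charge. In the other partner C4 carries a methyl group and a formyl group and is joined by a double bond to the methylene carbon C5. The labels mark which ends must meet: two bonds form, N7-C4 and N1-C5. C4-C5 drops to a single bond, and N7-N3 drops to a single bond. The drawn product holds a five-membered ring and carries no formal charges. In it C4 is bonded to N7, C5, the methyl group and the formyl group. The carbonyl group on C4 takes part in neither new bond. Left open by the structures are the height of the barrier, its place on the path and the energy between the two ends of the path.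

Here the level is B3LYP-D3(BJ)/def2-SVP in the gas phase, energies are told in electronic energy and a barrier is measured from the complex of the two partners, save where something else is named. By bond order is meant the Wiberg bond order in the IAO basis, by charge the IAO charge.

The atoms to watch are N7 and C4, and N1 and C5, the pairs that must bond. For these pairs, the point at 3% of the stretch of the path in which the bonds change has an electronic energy at B3LYP-D3(BJ)/def2-SVP in the gas phase of 8.5 kcal/mol above the complex of the two partners, with 2.56 Å for N7-C4 (bond order 0.05), 2.53 Å for N1-C5 (0.07).

Where does the transition state lie? The transition state comes at 45% of the stretch of the path in which the bonds change. At this transition state the reacting atoms form a ring of five atoms, and the non-reacting carbonyl group on C4 is s-trans, with its oxygen on the side of its bond to C4 away from the double bond C4-C5. How high is the barrier? The calculation gives a barrier that comes to 18.2 kcal/mol in electronic energy above the complex of the two partners at B3LYP-D3(BJ)/def2-SVP in the gas phase. Beside it stands a barrier that comes to 22.3 kcal/mol in electronic energy above the complex of the two partners at ωB97M-V/def2-TZVP//B3LYP-D3(BJ)/def2-SVP in the gas phase. How far have the two forming bonds come at the transition state? At the transition state the two forming bonds stand, on average, at 36% of their change in bond order; under 40% counts as early and over 60% as late, so it is early; the per cent of the stretch measures something else, the place on the way. Along the path the bonds change in one stage.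

Beyond the transition state the eye returns to the same four atoms, N7, C4, N1 and C5. For these atoms, the point at 96% of the stretch of the path in which the bonds change has an electronic energy at B3LYP-D3(BJ)/def2-SVP in the gas phase of 9.6 kcal/mol below the complex of the two partners, with 1.65 Å for N7-C4 (bond order 0.82), 1.52 Å for N1-C5 (0.96). At 96% of that stretch the path is not yet at its end: the energy there lies 8.2 kcal/mol above the minimum at the product end of the path. The step has a reaction energy that comes to -17.8 kcal/mol in electronic energy between the minima at the two ends of the path at B3LYP-D3(BJ)/def2-SVP in the gas phase.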